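In `C[C@@H:1]1[C:9](=O)[NH:7][C@@H:6]1C` the reacting atoms are the members of a four-membered lactam ring as drawn. C1 carries a methyl group and is bonded to the carbonyl carbon C9. C9 carries the carbonyl oxygen and is bonded to N7, which bears one hydrogen. N7 is bonded to C6, which carries the second methyl group and is joined back to C1. The products are the imine `[H]/[N:7]=[CH:6]\C` and the ketene `C[CH:1]=[C:9]=O`, so the ring has to come apart into two fragments. C6-C1 breaks and N7-C9 breaks. C1-C9 rises to a double bond in the ketene, and C6-N7 rises to a double bond in the imine. At the saddle point the reacting atoms C1, C9, N7 and C6 form a ring of four atoms.

The saddle point and the minima on both sides were optimised at B3LYP-D3(BJ)/def2-SVP; every other level enters as a single point on those geometries. For the energies, the level is B3LYP-D3(BJ)/def2-SVP in the gas phase and the energies are given in electronic energy, unless something else is named; a barrier is counted from the minimum at the reactant end of the path. Two questions are open for this case. How high is the barrier for splitting the ring? By how much does the number differ when the same stationary points are evaluated at another level?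

The dispersion term comes before the other levels: at B3LYP-D3(BJ)/def2-SVP, in electronic energy, the D3(BJ) dispersion term moves the barrier, counted from the minimum at the reactant end of the path, by 0.3 kcal/mol, which counts as about the same. Next comes the second level of the set, for which, in electronic energy in the gas phase, the change from B3LYP-D3(BJ)/def2-SVP to M06-2X/def2-TZVP//B3LYP-D3(BJ)/def2-SVP raises the barrier, counted from the minimum at the reactant end of the path, by 2.2 kcal/mol. For the third, in electronic energy in the gas phase, the change from B3LYP-D3(BJ)/def2-SVP to ωB97M-V/def2-TZVP//B3LYP-D3(BJ)/def2-SVP raises the barrier, counted from the minimum at the reactant end of the path, by 3.8 kcal/mol. These statements concern this one saddle point and these levels only; nothing beyond them is shown.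

With the shifts stated, the barriers themselves can be set out: on the geometries optimised at B3LYP-D3(BJ)/def2-SVP, the saddle point's and those of the minima on both sides, the barrier in electronic energy above the minimum at the reactant end of the path in the gas phase comes to 60.8 kcal/mol at B3LYP-D3(BJ)/def2-SVP, 60.4 kcal/mol at B3LYP/def2-SVP, 63.0 kcal/mol at M06-2X/def2-TZVP and 64.6 kcal/mol at ωB97M-V/def2-TZVP.

The remaining question is what the separation into imine and ketene costs between the two ends of the path. The geometry's own level yields a 35.6 kcal/mol reaction energy in electronic energy between the minima at the two ends of the path at B3LYP-D3(BJ)/def2-SVP in the gas phase. Leaving out the dispersion term, the calculation finds a 33.3 kcal/mol reaction energy in electronic energy between the minima at the two ends of the path at B3LYP/def2-SVP//B3LYP-D3(BJ)/def2-SVP in the gas phase. The next single point returns a 33.4 kcal/mol reaction energy in electronic energy between the minima at the two ends of the path at M06-2X/def2-TZVP//B3LYP-D3(BJ)/def2-SVP in the gas phase. The final entry of the set is a 34.7 kcal/mol reaction energy in electronic energy between the minima at the two ends of the path at ωB97M-V/def2-TZVP//B3LYP-D3(BJ)/def2-SVP in the gas phase.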